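I read the drawing and nothing else: `O=C(c1ccc(cc1)C(F)(F)F)Nc1c(NC(c2ccc(cc2)C(F)(F)F)=O)[c:6]([O-:2])[nH]n1.[CH3:3][Br:8]>>[c:6]1([O:2][CH3:3])[nH]nc(NC(c2ccc(C(F)(F)F)cc2)=O)c1NC(c1ccc(C(F)(F)F)cc1)=O.[Br-:8]`. O2 carries the formal negative charge and sits on C6. C6 is a carbon of a five-membered ring with two adjacent nitrogens. One ring neighbour of C6 is the nitrogen bearing hydrogen; the other is a ring carbon bearing an amide nitrogen. Two amide groups hang on that ring, and each ends in a benzene ring with a trifluoromethyl group. On the other side stands C3, a methyl carbon bonded to Br8. Two drawn bonds change: O2-C3 forms and C3-Br8 breaks. On the right, the negative charge sits on Br8. In kind, the step is an SN2 attack on an alkyl halide by an aryloxide.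

I have two questions. How high is the saddle point between these two sides? And how many correct numbers does that one saddle point own? I commit to one convention: the scale is gas-phase electronic energy, from the separated molecules, unless noted. A neural network potential named OrbMol v2 provided both energies and geometries. With that, the saddle point carries a barrier of 6.8 kcal/mol in electronic energy above the separated molecules. The path was traced from one starting conformer.

Now the kind of energy. I step from bare electronic energy to free energy. The treatment of low modes after Grimme places each vibration's entropy between that of a harmonic oscillator and that of a free rotor, closer to the rotor the softer the vibration, while zero-point energy and enthalpy stay harmonic. The same saddle point now carries a barrier of 18.8 kcal/mol in free energy (1 atm, 298 K, low modes treated after Grimme) above the isolated molecules. I write the shift down: on the scale of free energy, the barrier counted from the isolated molecules is 12.0 kcal/mol above its value in electronic energy.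

Last, the zero. So far I have counted from the molecules apart. There is a second zero: the two partners lying together as one minimum. I take it next. Back in electronic energy, the saddle point carries a barrier of 14.6 kcal/mol in electronic energy above the partners' complex. The electronic barrier is 7.8 kcal/mol higher from the complex of both partners than from the separate molecules. I return to free energy once more, and the saddle point carries a barrier of 17.2 kcal/mol in free energy above the two partners' complex. The potential stands in for ωB97M-V in def2-TZVPD.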